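`N#C[C:1]#[N+:6][O-:7].c1coc([CH:4]=[S:5])n1`

How much does the barrier of this one step depend on the level of theory?

Look at the ring of five reacting atoms at the saddle point, C1, N6, O7, C4 and S5, in the step `N#C[C:1]#[N+:6][O-:7].c1coc([CH:4]=[S:5])n1>>N#C[C:1]1=[N:6][O:7][C@H:4](c2ncco2)[S:5]1`. The step drawn here, read from left to right, is a 1,3-dipolar cycloaddition of a nitrile oxide to a thiocarbonyl group.

Two molecules stand on the left. In `N#C[C:1]#[N+:6][O-:7]` a cyano group is attached to C1, and C1 is triple-bonded to N6, which carries a positive formal charge and is bonded to O7, which carries a negative one. In `[S:5]=[CH:4]c1ncco1` the carbon C4 bears a hydrogen and an oxazole ring and is double-bonded to S5. Two bonds form: C1-S5 and O7-C4. The product, `N#C[C:1]1=[N:6][O:7][C@H:4](c2ncco2)[S:5]1`, has a five-membered ring made of C1, N6, O7, C4 and S5. In that ring C1-N6 is drawn as a double bond, and S5-C4 drops to a single bond.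

The saddle point and the minima on both sides were optimised at B3LYP-D3(BJ)/def2-SVP. Every other level is a single point on those geometries. Your question now splits into three. What does each move away from the geometry's own level do to the barrier? How high is the barrier at each level? What reaction energy does each level give?

Unless the sentence names something else, read every energy as electronic energy at B3LYP-D3(BJ)/def2-SVP in the gas phase and every barrier as measured from the separated molecules.

Begin with the shifts. The level that differs from the geometry's own in both functional and basis set comes first: in electronic energy in the gas phase, the change from B3LYP-D3(BJ)/def2-SVP to M06-2X/6-31G(d)//B3LYP-D3(BJ)/def2-SVP raises the barrier, counted from the separated molecules, by 4.1 kcal/mol. Now keep the basis set of the geometry and take another functional: in electronic energy in the gas phase, the change from B3LYP-D3(BJ)/def2-SVP to ωB97X-D/def2-SVP//B3LYP-D3(BJ)/def2-SVP raises the barrier, counted from the separated molecules, by 4.0 kcal/mol. Keep that functional and take the other basis set: in electronic energy in the gas phase, the change from B3LYP-D3(BJ)/def2-SVP to ωB97X-D/def2-TZVP//B3LYP-D3(BJ)/def2-SVP raises the barrier, counted from the separated molecules, by 5.7 kcal/mol.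

Now the barriers themselves, level by level. One set of structures, the saddle point and the minima on both sides as optimised at B3LYP-D3(BJ)/def2-SVP, gives a barrier in electronic energy above the separated molecules in the gas phase of 3.1 kcal/mol at B3LYP-D3(BJ)/def2-SVP, 7.2 kcal/mol at M06-2X/6-31G(d), 7.1 kcal/mol at ωB97X-D/def2-SVP and 8.8 kcal/mol at ωB97X-D/def2-TZVP.

Last come the reaction energies, from the two molecules on the left to the ring on the right, in the same order of levels. The calculation opens that sequence with a reaction energy of -31.5 kcal/mol between the separate, relaxed molecules of the two sides, in electronic energy at B3LYP-D3(BJ)/def2-SVP in the gas phase. Next comes a reaction energy of -43.3 kcal/mol between the separate, relaxed molecules of the two sides, in electronic energy at M06-2X/6-31G(d)//B3LYP-D3(BJ)/def2-SVP in the gas phase. Then comes a reaction energy of -38.3 kcal/mol between the separate, relaxed molecules of the two sides, in electronic energy at ωB97X-D/def2-SVP//B3LYP-D3(BJ)/def2-SVP in the gas phase. The sequence closes with a reaction energy of -37.6 kcal/mol between the separate, relaxed molecules of the two sides, in electronic energy at ωB97X-D/def2-TZVP//B3LYP-D3(BJ)/def2-SVP in the gas phase.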